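`C[C:3]#[N+:6][CH2-:2].C/[CH:1]=[CH:7]/C1CCC1>>C[C:3]1=[N:6][CH2:2][C@@H:1](C)[C@@H:7]1C1CCC1`

`C[C:3]#[N+:6][CH2-:2].C/[CH:1]=[CH:7]/CC#N>>C[C:3]1=[N:6][CH2:2][C@@H:1](C)[C@@H:7]1CC#N`

As drawn, from left to right, either reaction is a 1,3-dipolar cycloaddition of a nitrile ylide to an alkene.

Same in both: the nitrile ylide and the way it adds. The ylide is a three-atom unit, C3, N6, C2, with a methyl group on C3, a triple bond as drawn from C3 to N6, a formal positive charge on N6 and a formal negative charge on the methylene end C2. The partner in each case is a trans alkene, C1 double-bonded to C7, with a methyl group on C1. Two new bonds: C3-C7 forms and C2-C1 forms. No bond breaks in the drawing. C7-C1 drops to a single bond, and the carbon-nitrogen triple bond of the ylide ends up as a double bond. The one change between the reactions is the group on C7, an alkene carbon that gains a bond. In the cyclobutyl member that group is a four-membered carbon ring attached through one ring carbon; in the cyanomethyl member it is a methylene carrying a cyano group. Products: neutral five-membered rings of C3, N6, C2, C1 and C7, with the ring double bond between C3 and N6, methyl groups on C3 and C1, and the varied group on C7.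

The kind of energy and the level stay the same throughout: electronic energy, at B3LYP-D3(BJ)/def2-SVP; which barrier is the lower is said only for gaps over 1.0 kcal/mol; the zero of both barriers is the separated molecules; one set of geometries, from the gas phase, serves both media.

The cyclobutyl member's barrier stands at 5.5 kcal/mol and the cyanomethyl member's at 3.0 kcal/mol in the gas phase; the cyanomethyl member's is the lower by 2.5 kcal/mol.

In a conductor-like polarizable continuum model of acetonitrile the calculation gives 7.4 kcal/mol for the cyclobutyl member and 5.3 kcal/mol for the cyanomethyl member; the gap is 2.1 kcal/mol, and the lower barrier is the cyanomethyl member's.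

The barriers move by +1.9 kcal/mol for the cyclobutyl member and by +2.3 kcal/mol for the cyanomethyl member between the gas phase and the conductor-like model of acetonitrile; taken as the cyanomethyl member's barrier less the cyclobutyl member's, the gap is -2.5 kcal/mol in the gas phase and -2.1 kcal/mol in the conductor-like model of acetonitrile, a move of 0.4 kcal/mol.

Taking the counted pairs of the class together, 128 pairs of 130 reactions, barriers move by 2.0 kcal/mol in the median, gaps by 0.5 kcal/mol, each taken without its sign; in eight of ten pairs the gap moves by 1.0 kcal/mol at most; of the 94 pairs with a called gap in the gas phase the order is the same in the conductor-like model of acetonitrile for 87, the other way round for none and too close to call for 7; this pair is among those counted.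

When a further pair of the class is taken up, what the gap is in the gas phase serves as the estimate in the conductor-like model of acetonitrile, and eight of ten stay within 1.0 kcal/mol of that; a barrier by itself moves by 2.0 kcal/mol in the median, at least twice as far as a gap (0.5 kcal/mol); these numbers leave aside how near the continuum model comes to the truth.

Here the gap moves by 0.4 kcal/mol, which is within the allowance of 1.0 kcal/mol; and the order stands: the lower barrier is the cyanomethyl member's in the gas phase and in the conductor-like model of acetonitrile.

How often such an estimate holds was counted on some computed cases of the class; for further cases it may hold less often.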